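`N#Cc1ccc([C@@H:4]([CH:7]=[CH2:1])[S:9][C:6]#[N:8])cc1`

A: Six atoms make up the ring in which the bonds change: C1, C7, C4, S9, C6 and N8. The reaction as drawn is `N#Cc1ccc([C@@H:4]([CH:7]=[CH2:1])[S:9][C:6]#[N:8])cc1>>N#Cc1ccc(/[CH:4]=[CH:7]/[CH2:1][N:8]=[C:6]=[S:9])cc1`. The step drawn here, read from left to right, is a [3,3]-sigmatropic rearrangement of an allylic cyanate or thiocyanate to an isocyanate or isothiocyanate.

B: Walk me round that ring on the left side. What is bonded to what?

A: C4 carries a hydrogen, the benzene ring with its cyano group para, the vinyl group and S9. The vinyl group is C7 double-bonded to C1, and C1 is a methylene end. S9 links C4 to C6, and C6 is triple-bonded to N8.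

B: So the chain runs from C1 through C7, C4, S9 and C6 to N8. What closes it?

A: The new bond N8-C1 closes it. On the right side N8 sits on C1, and S9 stands on C6 alone. N8-C1 forms and S9-C4 breaks.

B: What else differs between the two sides as drawn?

A: C4-C7 rises to a double bond, C7-C1 drops to a single bond and C6-S9 rises to a double bond. N8-C6 is drawn triple on the left and double on the right. C4 is a stereocentre on the left and a carbon of the alkene on the right. The cyano group on the benzene ring is drawn alike on both sides.

B: Then follow the path. On what footing?

A: Energies are given in electronic energy at B3LYP-D3(BJ)/def2-SVP in the gas phase, unless something else is named, and a barrier is counted from the minimum at the reactant end of the path. By bond order is meant the Wiberg bond order in the IAO basis. Look at N8-C1 and S9-C4: 2% of the way along the stretch of the path in which the bonds change the electronic energy at B3LYP-D3(BJ)/def2-SVP in the gas phase lies 4.2 kcal/mol above the minimum at the reactant end of the path; N8-C1 measures 2.93 Å (bond order 0.02), S9-C4 measures 2.02 Å (0.79).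

B: Where does the transition state lie?

A: The transition state lies at 49% of the stretch of the path in which the bonds change.

B: How high is the barrier?

A: The climb comes out as a 12.1 kcal/mol barrier above the minimum at the reactant end of the path, in electronic energy at B3LYP-D3(BJ)/def2-SVP in the gas phase. Beside it stands a 22.7 kcal/mol barrier above the minimum at the reactant end of the path, in electronic energy at ωB97M-V/def2-TZVP//B3LYP-D3(BJ)/def2-SVP in the gas phase.

B: Is the transition state early or late?

A: Early or late is judged here by the bond orders: on average the two forming and breaking bonds have come 46% of their way at the transition state (early under 40%, late over 60%), which makes it central; the place on the way, in per cent of the stretch, is a second measure.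

B: Do S9-C4 and N8-C1 change together or one after the other?

A: Along the path S9-C4 changes before N8-C1. Along the path the bonds change in one stage.

B: At what places on the stretch does each bond reach the middle of its change?

A: S9-C4 reaches half of its change at 34% of the stretch of the path in which the bonds change. N8-C1 reaches half of its change at 64% of that stretch.

B: What do N8-C1 and S9-C4 show past the transition state?

A: 76% of the way along the stretch of the path in which the bonds change the electronic energy at B3LYP-D3(BJ)/def2-SVP in the gas phase lies 2.2 kcal/mol above the minimum at the reactant end of the path; N8-C1 measures 1.68 Å (bond order 0.75), S9-C4 measures 2.86 Å (0.07). At 76% of that stretch the path is not yet at its end: the energy there lies 19.1 kcal/mol above the minimum at the product end of the path. The calculation gives a reaction energy between the minima at the two ends of the path, in electronic energy at B3LYP-D3(BJ)/def2-SVP in the gas phase that comes to -16.9 kcal/mol. On the same geometries the more reliable ωB97M-V/def2-TZVP gives this step a reaction energy of -7.7 kcal/mol.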